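How does the boron group in this molecule get from one end of the three-carbon chain to the other, and how high is the barrier on that path?

Take the structures as drawn: `Fc1cc(F)cc(/[CH:4]=[CH:1]/[CH2:9][B:2]2OCCO2)c1>>Fc1cc(F)cc([C@@H:4]([CH:1]=[CH2:9])[B:2]2OCCO2)c1`. On the left, C4 carries a phenyl ring with two fluorines, which stand meta to the chain and meta to each other. C4 also carries one hydrogen and is double-bonded to C1. C1 carries one hydrogen and is joined to the methylene carbon C9. C9 carries the boron, B2. B2 bears two oxygens, and a two-carbon bridge links them. That bridge completes a five-membered ring.

Now the right side. C4 keeps the fluorinated phenyl ring and its hydrogen, and it now carries B2 as well. C1 has become the middle carbon of a vinyl group, and C9 is the methylene end of that group. C4 therefore bears four different groups: hydrogen, the phenyl ring, the boron ring and the vinyl group. So C4 is a stereocentre, and the product is drawn as one of its two mirror forms.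

Both sides have the same atoms, so this is an isomerisation within one molecule. Across the arrow, one new bond to boron forms and one old bond to boron breaks, while the carbon-carbon double bond changes its place in the chain. The boron has passed from one end of the chain to the other, across C1. What remains is the height of the pass between the two structures.

Each number in a solvent rests on single points at the gas-phase geometries, in electronic energy at B3LYP-D3(BJ)/def2-SVP, and is set against the gas phase; the barrier is counted from the minimum at the reactant end of the path; up to 0.5 kcal/mol counts as about the same. In the calculation, the passage of B2 from C9 to C4 has a barrier of 41.9 kcal/mol in the gas phase. The two fluorines and the two oxygens on boron take part in no bond change as drawn. In the conductor-like model acetonitrile leaves the barrier unchanged to the tenth of a kcal/mol and toluene leaves it unchanged to the tenth of a kcal/mol: both count as about the same as in the gas phase. In SMD acetonitrile raises the barrier by 0.4 kcal/mol and toluene raises it by 0.5 kcal/mol: both count as about the same as in the gas phase. The conductor-like model and SMD lie within 0.5 kcal/mol of each other in the barrier, for each solvent. By charge is meant the IAO charge. As drawn, the labelled atoms are the boron B2 and the chain carbons C4, C1 and C9: B2-C4 forms, B2-C9 breaks, C9-C1 rises to a double bond and C1-C4 drops to a single bond. At the transition state the labelled atoms bear about as much charge, signs aside, as at the reactant end of the path. Take 100 steps computed alike whose labelled atoms bear about as much charge, signs aside, at the transition state: acetonitrile in the conductor-like model lowers the barrier in 46 of them, leaves it about the same in 36 and raises it in 18; this step is among the 36 with about the same barrier; in SMD acetonitrile leaves this step's barrier about the same.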